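`FC(F)(F)[C:4]#[N+:1][O-:2].CN(c1ccccc1)[C:3]#[N:8]`

C4-N8 and O2-C3 are the two bonds to be made in `FC(F)(F)[C:4]#[N+:1][O-:2].CN(c1ccccc1)[C:3]#[N:8]>>CN(c1ccccc1)[c:3]1[o:2][n:1][c:4](C(F)(F)F)[n:8]1`, and none of the labelled atoms has to give up a neighbour outright.

As drawn, from left to right, this step is a 1,3-dipolar cycloaddition of a nitrile oxide to a nitrile.

What is the nitrile oxide? It is `[O-:2][N+:1]#[C:4]C(F)(F)F`, a chain of three labelled atoms in which C4 is triple-bonded to N1 and N1 carries O2. N1 bears the formal positive charge and O2 the formal negative one. Beyond N1, the only other substituent on C4 is a trifluoromethyl group.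

What is the nitrile? It is `CN([C:3]#[N:8])c1ccccc1`, with a triple bond between C3 and N8. C3 is attached on its other side to an amine nitrogen, and that nitrogen bears a methyl group and a phenyl ring. N8 carries nothing but C3.

What stands on the product side? There is one neutral molecule, `CN(c1ccccc1)[c:3]1[n:8][c:4](C(F)(F)F)[n:1][o:2]1`, built on a ring of five atoms that runs from C3 through O2, N1, C4 and N8 back to C3. The formal charges of N1 and O2 are gone. The amine nitrogen, with its methyl group and phenyl ring, stands on C3, and the trifluoromethyl group stands on C4.

What has become of the two triple bonds? C4-N1 and N8-C3 are each a double bond when the ring is drawn with localised bonds.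

Only the level of the energy changes: the geometries are those of B3LYP-D3(BJ)/def2-SVP; electronic energies in the gas phase are used throughout; by reaction energy is meant the difference between the separate, relaxed molecules of the two sides. This step's reaction energy is -64.6 kcal/mol at B3LYP-D3(BJ)/def2-SVP and -69.8 kcal/mol at ωB97M-V/def2-TZVP; the shift is -5.2 kcal/mol. Among the 66 steps counted for this class, the same change of level shifts the reaction energy by -4.7 kcal/mol in the median, by -5.3 kcal/mol to -3.6 kcal/mol in eight of ten; this step, one of those counted, lies inside that span. For a further step in this class, the class's rule gives its reaction energy at ωB97M-V/def2-TZVP as the one at B3LYP-D3(BJ)/def2-SVP less 4.7 kcal/mol, usually to within 1.1 kcal/mol, as far as that span reaches from the median; it is the shift's spread that the margin measures: how near either level comes to the true value is another matter. For this step the rule yields -64.6 kcal/mol less 4.7 kcal/mol, that is -69.3 kcal/mol, against -69.8 kcal/mol at ωB97M-V/def2-TZVP, 0.5 kcal/mol away, inside the margin.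

How often such an estimate holds was counted on some computed cases of the class; for further cases it may hold less often.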